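`C[C:9]1=[C:7](c2ccc(C(F)(F)F)cc2)[CH2:8][S:6](=O)(=O)[CH2:5]1`

Notes to self, sulfur dioxide loss from two ring sulfones. Both reactants are five-membered rings with one sulfur atom. In the labels, S6 sits between the methylene carbons C5 and C8, and the ring double bond joins C7 and C9. C9 carries a methyl group in both members. C7 carries the group that varies: 4-(trifluoromethyl)phenyl in `CC1=C(c2ccc(C(F)(F)F)cc2)CS(=O)(=O)C1`, fluoro in `CC1=C(F)CS(=O)(=O)C1`. The full change, for the first of these: `C[C:9]1=[C:7](c2ccc(C(F)(F)F)cc2)[CH2:8][S:6](=O)(=O)[CH2:5]1>>C[C:9]([C:7](c1ccc(C(F)(F)F)cc1)=[CH2:8])=[CH2:5].O=[S:6]=O`. C8-S6 breaks and C5-S6 breaks, and sulfur dioxide leaves. C8-C7 rises to a double bond, C9-C5 rises to a double bond, and C7-C9 drops to a single bond. The varied group therefore stands on a reacting carbon, right next to C8, which holds one of the two bonds to sulfur.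

What does this one swap do to the barrier? The forecaster reasoned that a group on C7 able to delocalize the forming diene should ease the step. It thought the 4-(trifluoromethyl)phenyl ring would do this through overlap of its pi system with the emerging diene. The forecaster expected fluorine to offer less: its lone pairs should fail to reach the diene ends (a mistaken premise, as they do reach the end carbon C8 through the forming C8-C7 double bond), and its inductive pull should draw electron density from the ring carbons at the loosening bonds. The forecaster concluded that the 4-(trifluoromethyl)phenyl member would have the lower barrier, by a definite margin.

The level is ωB97M-V/def2-TZVP//B3LYP-D3(BJ)/def2-SVP in the gas phase and the energies are given in electronic energy, unless something else is named; a barrier is counted from the reactant at its lowest located minimum. On the ordering of the two members: the blind forecast that the 4-(trifluoromethyl)phenyl member would have the lower barrier does not hold: the barrier in electronic energy above the reactant at its lowest located minimum at ωB97M-V/def2-TZVP//B3LYP-D3(BJ)/def2-SVP in the gas phase for the 4-(trifluoromethyl)phenyl member, 35.0 kcal/mol, is higher than that for the fluoro member, 33.9 kcal/mol. The blind forecast of 2.0 kcal/mol for the gap by which the 4-(trifluoromethyl)phenyl member would lie below the other, both barriers taken in electronic energy above the reactant at its lowest located minimum at ωB97M-V/def2-TZVP//B3LYP-D3(BJ)/def2-SVP in the gas phase, came out 3.1 kcal/mol too large. From one member to the other, the barrier in electronic energy above the reactant at its lowest located minimum at ωB97M-V/def2-TZVP//B3LYP-D3(BJ)/def2-SVP in the gas phase of the 4-(trifluoromethyl)phenyl member lies 1.1 kcal/mol above that of the fluoro member.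

Now the two transition states. The charges are IAO charges and the bond orders are of Wiberg's kind, in the IAO basis, at B3LYP-D3(BJ)/def2-SVP. The transition state is central in both members. Across the two breaking bonds and the atoms C5 and S6, the two members are about the same in the mean share of their change in bond order that the two breaking bonds have made, the charge on C5 and the charge on S6, all at the transition state.

The varied group stands on C7, and C7 is bonded to C8. C8 is the atom to ask about next. The charge on C8 at the transition state of the fluoro member, -0.39 e, is more negative than that at the transition state of the 4-(trifluoromethyl)phenyl member, -0.35 e.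

How evenly do the bonds change in each member? The synchronicity at the transition state of the fluoro member, 0.93, is larger than that at the transition state of the 4-(trifluoromethyl)phenyl member, 0.86.

Where does the step end? For the two sides of the reaction, the reaction energy in electronic energy between the separate, relaxed molecules of the two sides at ωB97M-V/def2-TZVP//B3LYP-D3(BJ)/def2-SVP in the gas phase for the fluoro member, 15.1 kcal/mol, is lower than that for the 4-(trifluoromethyl)phenyl member, 18.9 kcal/mol.

Last, the two barriers from the method that built the geometries: the barrier in electronic energy above the reactant at its lowest located minimum at B3LYP-D3(BJ)/def2-SVP in the gas phase for the fluoro member, 20.0 kcal/mol, and that for the 4-(trifluoromethyl)phenyl member, 20.3 kcal/mol, are about the same.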